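The structures in `O=c1o[cH:6][cH:3][cH:4][cH:5]1.CC(C)/[CH:7]=[CH:2]/C>>CC(C)[C@H:7]1[C@H:6]2OC(=O)[C@H:5]([CH:4]=[CH:3]2)[C@@H:2]1C` show which groups stand at the reacting atoms. In the six-membered ring of the pyrone, C5 is bonded to the carbonyl carbon and C6 to the ring oxygen, while C3 and C4 lie between them. The alkene carries a methyl group on C2 and an isopropyl group on C7. As drawn, from left to right, this step is a Diels-Alder reaction of a 2-pyrone with an alkene. Two bonds form, C5-C2 and C6-C7. C2-C7 drops to a single bond, and C4-C3 rises to a double bond. In the drawn bicyclic lactone, the ester bridge links C5 and C6.

From these structures, the forecaster reasoned that the ring would have to give up its delocalization and that an alkene bearing only alkyl groups would bring no activation. The forecaster judged the barrier from these two features. It argued that the ester group would withdraw density from C5 and that the ring oxygen would push density onto C6, but this polarity is mistaken: by conjugation these groups make C6 the electrophilic end of the diene and C5 the nucleophilic one. From that premise it inferred that a mildly electron-rich alkene should begin bonding at C5, with C5-C2 forming ahead of C6-C7. The forecaster expected a central transition state because neither partner would be strongly polarized. The path should run in one stage through one transition state, with no pause at an intermediate-like region.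

The level is B3LYP-D3(BJ)/def2-SVP in the gas phase and the energies are given in electronic energy, unless something else is named; a barrier is counted from the complex of the two partners. By bond order is meant the Wiberg bond order in the IAO basis. The atoms to watch on the path are C5, C2, C6 and C7: at 4% of the stretch of the path in which the bonds change the electronic energy at B3LYP-D3(BJ)/def2-SVP in the gas phase is 13.0 kcal/mol above the complex of the two partners, with C5-C2 at 2.72 Å (bond order 0.05), C6-C7 at 2.62 Å (0.06).

Where does the transition state lie? The transition state comes at 48% of the stretch of the path in which the bonds change. The blind forecast that the transition state would be central does not hold: judged by how far the bond changes have come, the transition state is early. The same two atom pairs, C5-C2 and C6-C7, can be read at the saddle point: at 48% of the stretch of the path in which the bonds change the electronic energy at B3LYP-D3(BJ)/def2-SVP in the gas phase is 25.2 kcal/mol above the complex of the two partners, with C5-C2 at 2.28 Å (bond order 0.35), C6-C7 at 2.16 Å (0.41). The point at 48% of that stretch is not the path's end: its energy stands 43.3 kcal/mol above the minimum at the product end of the path. The step has a -18.1 kcal/mol reaction energy in electronic energy between the minima at the two ends of the path at B3LYP-D3(BJ)/def2-SVP in the gas phase.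

How high is the barrier? The calculation gives a barrier of 27.3 kcal/mol in electronic energy above the complex of the two partners at ωB97M-V/def2-TZVP//B3LYP-D3(BJ)/def2-SVP in the gas phase. Beside it stands a barrier of 25.2 kcal/mol in electronic energy above the complex of the two partners at B3LYP-D3(BJ)/def2-SVP in the gas phase. The blind forecast of 27.0 kcal/mol for the barrier in electronic energy above the complex of the two partners at B3LYP-D3(BJ)/def2-SVP in the gas phase lies 1.8 kcal/mol over the calculated value and counts as a hit.

Do the two new bonds change together or one after the other? C5-C2 reaches half of its change at 57% of the stretch of the path in which the bonds change, and C6-C7 reaches half of its change at 52% of that stretch. For the sequence, the blind forecast that C5-C2 would change before C6-C7 along the path has the numbers leaning against it: they put C6-C7 ahead, though not by enough on every measure for a firm call. As to the shape of the path, the forecast that the path would run in one stage holds: along the path the bonds change in one stage. This step's reaction energy is better taken from ωB97M-V/def2-TZVP, which on the same geometries gives -25.4 kcal/mol.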